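In `CC(C)(C)[C:3]([CH:6]=[CH2:2])=[CH2:1].N#C[C:4]#[C:5]C#N>>CC(C)(C)[C:3]1=[CH:6][CH2:2][C:4](C#N)=[C:5](C#N)[CH2:1]1`, a tert-butyl group sits on C3, an inner carbon of the diene, and a cyano group sits on each of C4 and C5, the two carbons of the triple bond. As drawn, from left to right, this step is a Diels-Alder reaction with an alkyne as the dienophile. The diene `[CH2:2]=[CH:6][C:3](=[CH2:1])C(C)(C)C` is a chain of four carbons, C1, C3, C6 and C2, with double bonds C3-C1 and C2-C6 joined by the single bond C6-C3. C1 and C2 are its two methylene ends. C6 carries one hydrogen, and C3 carries the tert-butyl group and no hydrogen. The two ends of the diene differ as drawn: C1 is bonded to the substituted carbon C3, and C2 to the unsubstituted carbon C6. The alkyne `N#C[C:4]#[C:5]C#N` holds four carbons and two nitrogens in one chain, and C4 and C5 bear nothing beyond their cyano groups. These two carbons bear identical groups, so whichever of them bonds to C2, the product is the same. Two bonds form, C2-C4 and C1-C5. C6-C3 rises to a double bond, and C2-C6 and C3-C1 each drop to a single bond. C4-C5, a triple bond in the alkyne, is a double bond in the product. New in the product `CC(C)(C)[C:3]1=[CH:6][CH2:2][C:4](C#N)=[C:5](C#N)[CH2:1]1` is a ring of six carbons, in which C3 bears the tert-butyl group, C4 and C5 each bear a cyano group, and C1 and C2 are methylene carbons separating the two double bonds. Both barriers are electronic energies in the gas phase, counted from the separated molecules, on geometries from B3LYP-D3(BJ)/def2-SVP. 6.3 kcal/mol at B3LYP-D3(BJ)/def2-SVP, 11.7 kcal/mol at ωB97M-V/def2-TZVP: this step's barrier moves by +5.4 kcal/mol between the two. That move has a median of +5.5 kcal/mol in its class (78 steps computed alike) and runs from +3.9 kcal/mol to +7.8 kcal/mol in eight of ten: this step lies inside that span. In eight of ten or more of these steps the class's median, added to the barrier at B3LYP-D3(BJ)/def2-SVP, gave the barrier at ωB97M-V/def2-TZVP to within 2.3 kcal/mol: on a next step of the class computed alike allow for that much. For this step the sum is 11.8 kcal/mol and the barrier at ωB97M-V/def2-TZVP 11.7 kcal/mol: 0.1 kcal/mol apart, within the allowance; taken as it is, the barrier at B3LYP-D3(BJ)/def2-SVP misses that at ωB97M-V/def2-TZVP by 5.4 kcal/mol; this step is one of the 78 steps counted.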